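`COC(=O)[CH:7]=[N+:8]=[N-:1].[CH2:2]=[S:4]`

One position varies in this series: the group on C7, the carbon end of the diazo unit. Four groups are tried there, methoxycarbonyl, acetyl, hydrogen and methyl, and the partner is the same each time, `C=S`. The methoxycarbonyl member can stand as the drawn case: `COC(=O)[CH:7]=[N+:8]=[N-:1].[CH2:2]=[S:4]>>COC(=O)[C@@H:7]1[N:8]=[N:1][CH2:2][S:4]1`.

All four members share the same bond changes. C7-S4 forms and N1-C2 forms in the same step, closing a ring of five atoms: C7, N8, N1, C2 and S4. C7-N8 drops to a single bond. S4-C2 drops to a single bond as well. At the transition state the reacting atoms already form that ring of five atoms in each member.

The varied group sits directly on a reacting atom, the carbon that gains the bond to S4. As drawn, the members fall into two pairs. In `COC(=O)[CH:7]=[N+:8]=[N-:1]` and `CC(=O)[CH:7]=[N+:8]=[N-:1]` a carbonyl carbon is attached to C7. In `[CH2:7]=[N+:8]=[N-:1]` and `C[CH:7]=[N+:8]=[N-:1]` C7 carries only hydrogen, or hydrogen and the methyl group. The transition states of the methoxycarbonyl and acetyl members are both s-cis.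

Open questions for later me: how high is the barrier in each member, which other quantity changes along with it, and how far have the two new bonds come at the saddle point?

Energies need their convention: unless something else is named, an energy here is an electronic energy at ωB97M-V/def2-TZVP on geometries from B3LYP-D3(BJ)/def2-SVP in the gas phase, and a barrier is counted from the separated molecules. In the calculation, in rising order of the barrier in electronic energy above the separated molecules at ωB97M-V/def2-TZVP//B3LYP-D3(BJ)/def2-SVP in the gas phase: the methyl member, -3.1 kcal/mol; the hydrogen member, 0.2 kcal/mol; the methoxycarbonyl member, 5.0 kcal/mol, and the acetyl member, 5.2 kcal/mol, about the same.

Now the whole step, from the separated molecules to the ring. Computed for the four members, in rising order of the reaction energy in electronic energy between the separate, relaxed molecules of the two sides at ωB97M-V/def2-TZVP//B3LYP-D3(BJ)/def2-SVP in the gas phase: the methyl member, -44.1 kcal/mol; the hydrogen member, -41.0 kcal/mol; the methoxycarbonyl member, -32.9 kcal/mol; the acetyl member, -31.7 kcal/mol. Does the reaction energy go along with the barrier here?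

Among the four members, in every pair that differs in both, the lower barrier in electronic energy above the separated molecules at ωB97M-V/def2-TZVP//B3LYP-D3(BJ)/def2-SVP in the gas phase goes with the lower reaction energy between the separate, relaxed molecules of the two sides.

Next comes the geometry of the saddle point, starting with the N1-C2 distance. The optimised structures have N1-C2 at 2.30 Å at the transition state of the methyl member and N1-C2 at 2.29 Å at the transition state of the hydrogen member. The other pair comes with N1-C2 at 2.17 Å at the transition state of the methoxycarbonyl member and N1-C2 at 2.14 Å at the transition state of the acetyl member. And the N1-C2 distance at the transition state, does it go along with the barrier?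

Among the four members, in every pair that differs in both, the lower barrier in electronic energy above the separated molecules at ωB97M-V/def2-TZVP//B3LYP-D3(BJ)/def2-SVP in the gas phase goes with the longer N1-C2 distance at the transition state; in one further pair the barrier differs though that distance does not.

Now the bond orders and charges: by bond order is meant the Wiberg bond order in the IAO basis, by charge the IAO charge, at B3LYP-D3(BJ)/def2-SVP. Where on the path does the saddle point stand? The transition state is early in all four members. For the pair without a carbonyl carbon on C7, the bond orders give this: on average the two forming bonds stand at 23% of their change in bond order at the transition state of the methyl member, and on average the two forming bonds stand at 27% of their change in bond order at the transition state of the hydrogen member. In the other pair, on average the two forming bonds stand at 35% of their change in bond order at the transition state of the methoxycarbonyl member, and on average the two forming bonds stand at 36% of their change in bond order at the transition state of the acetyl member.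

Does one of the two new bonds run ahead of the other? At the transition state of the methoxycarbonyl member, N1-C2 and C7-S4 are about equally far along, and N1-C2 and C7-S4 are about equally far along at the transition state of the acetyl member. Then, at the transition state of the hydrogen member, C7-S4 and N1-C2 are about equally far along, and at the transition state of the methyl member, C7-S4 and N1-C2 are about equally far along.

Back to the atom that bears the group. Computed for all four, in rising order of the charge on C7 at the transition state: the hydrogen member, -0.29 e; the acetyl member, -0.17 e, and the methoxycarbonyl member, -0.17 e, about the same; the methyl member, -0.12 e. Does the charge on C7 at the transition state go along with the barrier?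

Among the four members, in three of the five pairs that differ in both, the lower barrier in electronic energy above the separated molecules at ωB97M-V/def2-TZVP//B3LYP-D3(BJ)/def2-SVP in the gas phase goes with the less negative charge on C7 at the transition state, in the other two with the more negative: the two do not go one way together.

The other end of the diazo unit is N1. In rising order of the charge on N1 at the transition state: the methyl member, -0.08 e, and the hydrogen member, -0.07 e, about the same; the acetyl member, -0.03 e, and the methoxycarbonyl member, -0.03 e, about the same.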